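Which of the three drawn bonds moves first in this step? I begin with the drawing: `c1cc([C:3]#[C:4][CH2:5][B:9]2OCCO2)ccn1.[CH2:2]=[O:8]>>c1cc([C:3](=[C:4]=[CH2:5])[CH2:2][O:8][B:9]2OCCO2)ccn1`.

The step drawn here, read from left to right, is a propargylboration of an aldehyde, in which the far end of the triple bond takes the carbonyl carbon over a ring of six.

Partner A is `[C:4](#[C:3]c1ccncc1)[CH2:5][B:9]1OCCO1`, which bears C3, C4, C5 and B9, and partner B is `[CH2:2]=[O:8]`, which bears C2 and O8.

I take stock of the atoms. C3 bears the pyridine ring and is one end of the triple bond. C4 is the other end. C5 is a methylene group between C4 and B9. B9 sits in a five-membered ring with two oxygens. C2 and O8 are the carbonyl carbon and its oxygen.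

Now the changes. C3-C2 forms. B9-O8 forms. C5-B9 breaks. That makes two bonds formed and one lost. C3-C4 drops to a double bond, C4-C5 rises to a double bond, and O8-C2 drops to a single bond. I walk the loop once: C3, C4, C5, B9, O8, C2, and back to C3. Each of these changes lies on that loop.

Three questions stay open. Does oxygen reach boron before carbon reaches carbon? Does boron leave C5 in pace with either new bond? Which partner gives up electrons? I take them to the saddle point.

The saddle point has a single imaginary frequency of 245i cm-1. Its geometry shows C3-C2 at 2.19 Å and B9-O8 at 1.53 Å and C5-B9 at 1.76 Å at the transition state. I set the breaking bond beside its starting point, C5-B9 measuring 1.59 Å at the reactant end of the path.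

Lengths of different bonds are hard to set side by side. I turn to bond orders: the charges are IAO charges and the bond orders are of Wiberg's kind, in the IAO basis, at B3LYP-D3(BJ)/def2-SVP. B9-O8 stands at 64% of its change in bond order at the transition state. C3-C2 stands at 30% of its change in bond order, and C5-B9 stands at 31% of its change in bond order.

Now the sequence. Along the path C3-C2 lags behind B9-O8, and along the path B9-O8 changes before C5-B9. Along the path C3-C2 and C5-B9 change together.

How does the whole path run? Along the path the bonds change in one stage. Where does the saddle point lie between the two ends? On average the three forming and breaking bonds stand at 42% of their change in bond order at the transition state, and the transition state is central.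

Which way has charge moved between the partners? Partner B has given up 0.10 e of charge at the transition state, and partner A has taken up 0.10 e of charge at the transition state.

I am ready for energies. The level is M06-2X/def2-TZVP//B3LYP-D3(BJ)/def2-SVP in the gas phase, the energies are given in electronic energy and a barrier is counted from the separated molecules, unless something else is named.

What does it cost to bend each partner into shape? The electronic distortion energy of partner B at B3LYP-D3(BJ)/def2-SVP in the gas phase, 8.3 kcal/mol, is smaller than that of partner A, 41.4 kcal/mol. Against that cost stands an electronic interaction energy of -50.2 kcal/mol between the two distorted partners at the transition state at B3LYP-D3(BJ)/def2-SVP in the gas phase.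

How high is the pass? The calculation gives a barrier that comes to 1.6 kcal/mol above the separated molecules, in electronic energy at M06-2X/def2-TZVP//B3LYP-D3(BJ)/def2-SVP in the gas phase. The second figure for the same pass is a barrier that comes to 9.6 kcal/mol above the complex of the two partners, in electronic energy at M06-2X/def2-TZVP//B3LYP-D3(BJ)/def2-SVP in the gas phase.

Where does the step end? It ends at a reaction energy that comes to -47.6 kcal/mol between the separate, relaxed molecules of the two sides, in electronic energy at M06-2X/def2-TZVP//B3LYP-D3(BJ)/def2-SVP in the gas phase.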